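A: One change only. In `C=[CH:5][CH2:7]/[C:9](O)=[N:2]/C` a hydroxy group sits on C9; in `C=[CH:5][CH2:7]/[CH:9]=[N:2]/C` that position carries a hydrogen. Everything else is drawn alike.

B: And C9 is one of the reacting atoms?

A: It is one of the four that form the ring at the transition state, with C5, C7 and N2. Between reactant and product C5-N2 forms and C7-C5 breaks. C9 takes part in neither of these two directly. It is bonded to both N2 and C7, and as drawn C7-C9 rises to a double bond while C9-N2 drops to a single bond. The products are `C=CN(C)C(=C)O` and `C=CN(C)C=C`.

B: Then the group stands next to both atoms that trade the vinyl carbon C5. What does it do to the barrier, and what to the geometry at the saddle point? Give me the conventions before any energy.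

A: For all energies, barriers are counted from the reactant as the data set optimised it on its own; unless something else is named they are given in electronic energy, in the gas phase, at B3LYP-D3/TZVP. The energies are the RGD1 data set's own, at B3LYP-D3/TZVP; the set assigned each saddle point to its reaction with a trained classifier and reports no path followed from any of them at a DFT level; bond orders and charges are ours, at B3LYP-D3(BJ)/def2-SVP on the data set's geometries.

B: Good. The barrier, then.

A: In the computed energies, going from the hydrogen member to the hydroxy member raises the barrier in electronic energy at B3LYP-D3/TZVP in the gas phase (above the reactant as the data set optimised it on its own) by 2.0 kcal/mol, from 71.9 kcal/mol to 73.9 kcal/mol.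

B: Now the two saddle points. C7 is bonded to the carbon that bears the group. How long is C7-C5 in each member?

A: In the optimised structures, C7-C5 at the transition state of the hydrogen member, 1.80 Å, is shorter than that bond at the transition state of the hydroxy member, 1.84 Å.

B: And the bond to nitrogen, on the other side of C9? I also want to know how far each bond has come.

A: A word on the measure: the bond orders are of Wiberg's kind, in the IAO basis, at B3LYP-D3(BJ)/def2-SVP on the data set's geometries. With that in hand, the two members are about the same in the C5-N2 distance, the share of its change in bond order that C5-N2 has made and the share of its change in bond order that C7-C5 has made, all at the transition state.

B: Which of the two bonds is further along within each member?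

A: For the member with the group, at the transition state of the hydroxy member, C5-N2 is further along than C7-C5. For the parent, C5-N2 is further along than C7-C5 at the transition state of the hydrogen member.

B: Where does each saddle point stand between its reactant and its product?

A: By the bond orders, the transition state is central in both members.

B: That leaves the two sides of the step themselves. What does the hydroxy group on C9 do to the reaction energy?

A: Comparing reactant and product, the reaction energy in electronic energy at B3LYP-D3/TZVP in the gas phase (between the molecules of the two sides, each as the data set optimised it on its own) for the hydrogen member, 0.6 kcal/mol, is lower than that for the hydroxy member, 9.2 kcal/mol.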